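Let us start with what the forecaster had in front of it: the two structures, the list of bonds that change, the level and the medium, and no number from the calculation at all. On the board we draw `Fc1ccccc1-[c:9]1[cH:11][cH:12]c[c:2]([O:6][CH2:1][CH:3]=[CH2:7])[cH:8]1` and, beside it, `Fc1ccccc1[C:9]1=[CH:11][CH:12]=C[C:2](=[O:6])[C@@H:8]1[CH2:7][CH:3]=[CH2:1]`. An allyl chain hangs on O6 through C1, and O6 sits on the ring carbon C2. The ring carbon C8 stands between C2 and C9, and C9 carries the fluorophenyl group. Reading across the arrow, O6-C1 breaks and C8-C7 forms. C2-O6 rises to a double bond, and C1-C3 rises to a double bond as well. C3-C7 drops to a single bond, and so do C8-C2 and C9-C8. The product ring is a cyclohexadienone with a new stereocentre at C8.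

The forecaster reasoned that the ring would give up its aromatic stabilization on the way to the transition state. It judged that loss to be the main cost of the climb. The forecaster expected the group on C9 to hinder C7 on its approach to C8, and it reasoned that this should raise the barrier above that of the parent ether. It thought the group would do little electronically. The forecaster inferred its figure for the barrier from these two costs. On the geometry, the forecaster reasoned that the carbon-oxygen bond would have to be on its way to breaking before the ring could accept the new carbon-carbon bond. It guessed one length for each of these two bonds. The forecaster concluded that the transition state would be central.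

Now we turn to the calculation, and we take the height of the climb to begin with. Before any energy goes on the board: the level is B3LYP-D3(BJ)/def2-TZVP//B3LYP-D3(BJ)/def2-SVP in the gas phase and the energies are given in free energy (low modes after Grimme, 1 atm), unless something else is named; a barrier is counted from the reactant at its lowest located minimum. The calculation gives a barrier of 30.4 kcal/mol in free energy (low modes after Grimme, 1 atm) above the reactant at its lowest located minimum at B3LYP-D3(BJ)/def2-TZVP//B3LYP-D3(BJ)/def2-SVP in the gas phase. The blind forecast of 34.0 kcal/mol for the barrier in free energy (low modes after Grimme, 1 atm) above the reactant at its lowest located minimum at B3LYP-D3(BJ)/def2-TZVP//B3LYP-D3(BJ)/def2-SVP in the gas phase lies 3.6 kcal/mol over the calculated value. Across the whole arrow we note a 7.9 kcal/mol reaction energy in free energy (low modes after Grimme, 1 atm) between the separate, relaxed molecules of the two sides at B3LYP-D3(BJ)/def2-TZVP//B3LYP-D3(BJ)/def2-SVP in the gas phase.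

Next we look at the geometry of the saddle point. At the transition state, C1, O6, C2, C8, C7 and C3 form a six-membered ring in a chair shape, and C9-C8, C11-C9 and C12-C11 lie outside it. The new bond ends at a C8-C7 distance of 1.57 Å at the product end of the path and stands, in the optimised structure, at a C8-C7 distance of 2.20 Å at the transition state. The forecast of 2.20 Å for C8-C7 is exactly the calculated value and counts as a hit. The old bond starts from an O6-C1 distance of 1.42 Å at the reactant end of the path and reaches an O6-C1 distance of 2.11 Å at the transition state. The forecast of 2.00 Å for O6-C1 is 0.11 Å shorter than the calculated value and counts as a hit.

Lengths alone leave the other bonds off the board, so we add the electronic measures. By bond order is meant the Wiberg bond order in the IAO basis, by charge the IAO charge, at B3LYP-D3(BJ)/def2-SVP. The two bonds that form and break stand at C8-C7 with a bond order of 0.37 at the transition state and O6-C1 with a bond order of 0.30. We go on around the ring with C2-O6 with a bond order of 1.43 and C1-C3 with a bond order of 1.51. Then come C8-C2 with a bond order of 1.18 and C3-C7 with a bond order of 1.43. Outside the ring we write down C9-C8 with a bond order of 1.23, C12-C11 with a bond order of 1.30 and C11-C9 with a bond order of 1.51.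

What about the charges on the four atoms at the ends of those two bonds? The oxygen has O6 with a charge of -0.33 e at the reactant end of the path and O6 with a charge of -0.45 e at the transition state. Its old partner has C1 with a charge of -0.04 e at the reactant end of the path and C1 with a charge of -0.15 e at the transition state. On the new bond we find C8 with a charge of -0.18 e at the reactant end of the path and C8 with a charge of -0.15 e at the transition state. Its other end has C7 with a charge of -0.29 e at the reactant end of the path and C7 with a charge of -0.20 e at the transition state.

What does the path look like between its two ends? The path runs in one stage, with a synchronicity of 0.73 at the transition state. Now we ask where on that path the saddle point sits. C8-C7 has made 40% of its change in bond order at the transition state, and O6-C1 has made 68% of its change in bond order. The two forming and breaking bonds have made 54% of their change in bond order on average. The blind forecast that the transition state would be central holds: this is a central transition state. On the same geometries the more reliable ωB97M-V/def2-TZVP puts this step's barrier 8.1 kcal/mol higher than B3LYP-D3(BJ)/def2-TZVP does.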